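The forecaster's first thought on seeing `[CH3:8][NH:3][C:2]([CH3:1])(N)N` go to `[CH2:8]=[NH+:3][C-:2](N)N` and `[CH4:1]` is that this should behave like a retro-ene process with handicaps. Let us write the atoms on the board. C2 carries two amino groups, the methyl carbon C1 and the nitrogen N3, and N3 carries the methyl carbon C8 with its hydrogen H8. In the step C2-C1 breaks, C8-H8 breaks and C1-H8 forms, and the reacting atoms C1, C2, N3, C8 and H8 close a ring of five.

The forecaster reasoned that the leaving methyl group has no unsaturation to take up electron density. It reasoned that only the incipient bond to the migrating hydrogen could pull the carbon-carbon bond apart. The forecaster thought that the charge-separated product would be costly without a medium around it, and it expected the amino groups to give the carbanion only slight support. It also pictured the five-membered loop as a cramped route for the hydrogen. From all this the forecaster concluded that the barrier should lie above that of an ordinary retro-ene reaction. The saddle point was expected to sit late, close in structure to the separated products. At such a saddle point the old bond to hydrogen should be substantially stretched, and the new one should already be fairly short.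

Now we turn to the calculation, geometry before energy. At the reactant end of the path it gives a C2-C1 distance of 1.54 Å at the reactant end of the path and a C8-H8 distance of 1.11 Å. At the saddle point it finds lengths of 1.50 Å for C1-H8 and 2.62 Å for C2-C1 and 1.36 Å for C8-H8 at the transition state. How far has each bond gone by then? A word on the measures we use: the charges are IAO charges and the bond orders are of Wiberg's kind, in the IAO basis, at B3LYP-D3(BJ)/def2-SVP. In those terms C2-C1 stands at 79% of its change in bond order at the transition state, while C1-H8 stands at 45% of its change in bond order and C8-H8 stands at 44% of its change in bond order. For the hydrogen itself, along the path C1-H8 and C8-H8 change together. Over all three bonds, the three forming and breaking bonds have made 56% of their change in bond order on average at the transition state. The charges at the methyl carbon are also worth a line on the board: the calculation gives C1 with a charge of -0.40 e at the reactant end of the path and then C1 with a charge of -0.68 e at the transition state.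

Next we ask how high the saddle point lies. Our convention for energies: the level is ωB97M-V/def2-TZVP//B3LYP-D3(BJ)/def2-SVP in the gas phase and the energies are given in electronic energy, unless something else is named; a barrier is counted from the minimum at the reactant end of the path. The calculation gives a barrier of 77.9 kcal/mol in electronic energy above the minimum at the reactant end of the path at ωB97M-V/def2-TZVP//B3LYP-D3(BJ)/def2-SVP in the gas phase. For the whole step it gives a reaction energy of 51.4 kcal/mol in electronic energy between the minima at the two ends of the path at ωB97M-V/def2-TZVP//B3LYP-D3(BJ)/def2-SVP in the gas phase.

We can now go through the guesses one at a time. On the height: the blind forecast of 83.0 kcal/mol for the barrier in electronic energy above the minimum at the reactant end of the path at ωB97M-V/def2-TZVP//B3LYP-D3(BJ)/def2-SVP in the gas phase came out 5.1 kcal/mol too high. On where the saddle point sits along the path: the blind forecast that the transition state would be late does not hold: the saddle point is central. On the bond that forms: the blind forecast of 1.35 Å for C1-H8 at the transition state came out 0.15 Å too short, which counts as a hit. On the bond to hydrogen that breaks: the forecast of 1.50 Å for C8-H8 came out 0.14 Å too long, which counts as a hit.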